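A: Here is the molecule. `CC#[C:7][C:2]([NH:1][c:5]1cc2c(c[cH:3]1)NC(=O)/C2=C\c1[nH]c(CC)nc1C)=[O:6]`

B: Begin at the far end. An imidazole ring carries an ethyl group on the carbon between its two nitrogens, and a methyl group on the ring carbon beside the one that bears the link.

A: That link is a single methine carbon, joined by a carbon-carbon double bond to a five-membered lactam, and the lactam is fused to a benzene ring.

B: On that benzene ring sits C5, with C3 as one ring neighbour. From C5 the chain leaves through N1, which holds H1 and binds C2. C2 carries O6 as a carbonyl oxygen and also binds C7, and C7 opens a triple bond that ends in a methyl group.

A: Then the moving part is C2-N1. What happens here is a rotation about the bond from carbon to nitrogen of an N-aryl amide.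

B: One end of that bond holds O6 and C7, the other holds C5 and H1. Both energies and geometries rest on a neural network potential named OrbMol v2.

A: The drawing leaves the shape open. Which group faces O6 at each end of the motion?

B: Before the turn C5 stands on the side of O6, and after the turn H1 does.

A: And at the transition state, where do those two stand?

B: At the saddle point C5 and H1 straddle the carbonyl plane and lean toward O6. The dihedral angle O6-C2-N1-H1 reads 68° in the transition state, against about 180° before the turn and about 5° after the turn. The dihedral angle O6-C2-N1-C5 runs from about 0° before the turn to -61° in the transition state and to about 175° after the turn.

A: What do the bonds at C2 do along the way?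

B: At the transition state C2-N1 stands at 1.44 Å; it is 1.37 Å before the turn and 1.37 Å after the turn. At the transition state C2-O6 stands at 1.20 Å; it is 1.21 Å before the turn and 1.21 Å after the turn. C2-C7 moves from 1.46 Å through 1.45 Å in the transition structure to 1.46 Å.

A: Does N1 keep its three bonds in one plane?

B: Before the turn the total of the bond angles around N1 is 360°, at the saddle point about 340°, after the turn 359°.

A: And the benzene ring on C5, does it stay still?

B: A turn about N1-C5 comes with the motion. The tilt about N1-C5, counted from flat, reads about 35° in the transition structure, against about 5° before the turn and about 60° after the turn.

A: What does the climb cost?

B: Gas-phase electronic energy is meant, measured from the starting minimum. The turn costs a barrier of 17.3 kcal/mol. The path was followed from a single initial conformer.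

A: And the far side?

B: The second minimum sits 1.1 kcal/mol above the first. That leaves a return barrier of 16.2 kcal/mol.

A: What about another way over the top?

B: Only one of the two paths over the top was computed.

A: And what stands behind these energies?

B: The potential aims to copy ωB97M-V/def2-TZVPD.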